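Look at what sits next to the reacting atoms in `FC(F)(F)[C:4]([CH:2]=[C:3]=[O:5])=[O:8].CS[C:9]#[CH:1]>>CS[c:9]1[o:8][c:4](C(F)(F)F)[cH:2][c:3](=[O:5])[cH:1]1`: C4 carries a trifluoromethyl group, and C9 carries a methylthio group. As drawn, from left to right, this step is a [4+2] cycloaddition of an alpha-oxoketene with an alkyne to a 4H-pyran-4-one. What do you have on the left? One molecule, `[O:5]=[C:3]=[CH:2][C:4](=[O:8])C(F)(F)F`, is a ketene: C3 is its central carbon, double-bonded to both C2 and O5. C2 bears one hydrogen and links the ketene unit to the carbonyl carbon C4, whose oxygen is O8. The other molecule, `[CH:1]#[C:9]SC`, is a terminal alkyne, with a hydrogen on C1 and sulfur on C9. Which atoms join? Two bonds form: O8-C9 joins the carbonyl oxygen to the sulfur-bearing alkyne carbon, and C3-C1 joins the central ketene carbon to the hydrogen-bearing alkyne carbon. And the bonds already there? C4-C2 rises to a double bond, O8-C4 drops to a single bond, C2-C3 drops to a single bond, and C9-C1 changes from triple to double. The product ring has six members: O8, C4, C2, C3, C1 and C9, with O5 as the carbonyl oxygen on C3.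

The barriers told here are electronic energies, all at B3LYP-D3(BJ)/def2-SVP; the zero of every barrier is the separated molecules; no structure was relaxed in a solvent model: each such model acts on the gas-phase geometries as they are. This step has a barrier of 2.1 kcal/mol in the gas phase and one of 4.5 kcal/mol in a conductor-like polarizable continuum model of acetonitrile, a shift of +2.4 kcal/mol with the change of medium. Among the steps counted for the class, 277 in all, the barrier shifts by a median of +2.6 kcal/mol, in eight of ten steps by +1.4 kcal/mol to +3.3 kcal/mol; this step belongs to those counted and lies within that span. Should a further step of the class come up, its barrier in the gas phase plus 2.6 kcal/mol stands for the one in the conductor-like model of acetonitrile, plus or minus 1.2 kcal/mol (so far does the span reach from its median); the margin is on the shift alone, not on how true the continuum model is. Taking this step as the case, 2.1 kcal/mol plus 2.6 kcal/mol is 4.7 kcal/mol, and the calculation in the conductor-like model of acetonitrile has 4.5 kcal/mol; the two lie 0.2 kcal/mol apart, inside the margin; without the 2.6 kcal/mol of the rule the gap is 2.4 kcal/mol. B3LYP-D3(BJ)/def2-SVP puts this step's gas-phase barrier too low: on the same geometries ωB97M-V/def2-TZVP gives 9.8 kcal/mol.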